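`C/[CH:2]=[C:3](/C)C[CH:6](O)[CH:4]=O`

Bonds made and broken in this step: C6-C3 forms, C4-C2 forms, C6-C4 breaks. The reactant is `C/[CH:2]=[C:3](/C)C[CH:6](O)[CH:4]=O`. C6 carries the hydroxyl group and the aldehyde carbon C4. C2 and C3 are the two alkene carbons, and one methylene group links C3 to C6. In the product `C[CH:2]([CH:4]=O)[C:3]1(C)C[CH:6]1O` the aldehyde carbon C4 stands on C2. C6, C3 and the methylene carbon make up a three-membered ring in that molecule, with the hydroxyl group still on C6. The alkene bond C3-C2 drops to a single bond. Net effect as drawn: the formyl group leaves C6 for C2, and C6 takes up C3 in exchange.

At the saddle point the reacting atoms C2, C3, C6 and C4 form a ring of four atoms.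

Convention for these notes: the level is B3LYP-D3(BJ)/def2-SVP in the gas phase and the energies are given in electronic energy, unless something else is named; a barrier is counted from the minimum at the reactant end of the path. The saddle point and the minima on both sides were optimised at that level; every other level here is a single point on those structures.

Open questions. How high is the barrier? How does the number differ when a different level is put on the same structures? What does the dispersion term contribute?

Shifts before absolute values, starting with the dispersion term: at B3LYP-D3(BJ)/def2-SVP, in electronic energy, the D3(BJ) dispersion term lowers the barrier, counted from the minimum at the reactant end of the path, by 1.5 kcal/mol. Next level: going from B3LYP-D3(BJ)/def2-SVP to M06-2X/def2-TZVP//B3LYP-D3(BJ)/def2-SVP, in electronic energy in the gas phase, raises the barrier, counted from the minimum at the reactant end of the path, by 3.4 kcal/mol. And then, going from B3LYP-D3(BJ)/def2-SVP to ωB97M-V/def2-TZVP//B3LYP-D3(BJ)/def2-SVP, in electronic energy in the gas phase, raises the barrier, counted from the minimum at the reactant end of the path, by 3.3 kcal/mol.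

Now the barriers themselves, for later look-up. In the calculation, with the saddle point and the minima on both sides kept as optimised at B3LYP-D3(BJ)/def2-SVP, the barrier in electronic energy above the minimum at the reactant end of the path in the gas phase comes to 58.2 kcal/mol at B3LYP-D3(BJ)/def2-SVP, 59.7 kcal/mol at B3LYP/def2-SVP, 61.6 kcal/mol at M06-2X/def2-TZVP and 61.5 kcal/mol at ωB97M-V/def2-TZVP.

Reaction energies, same order of levels. The geometry's own level yields a 6.6 kcal/mol reaction energy in electronic energy between the minima at the two ends of the path at B3LYP-D3(BJ)/def2-SVP in the gas phase. With the dispersion term left out, the result is a 7.9 kcal/mol reaction energy in electronic energy between the minima at the two ends of the path at B3LYP/def2-SVP//B3LYP-D3(BJ)/def2-SVP in the gas phase. The third level has a 5.8 kcal/mol reaction energy in electronic energy between the minima at the two ends of the path at M06-2X/def2-TZVP//B3LYP-D3(BJ)/def2-SVP in the gas phase. The fourth comes to a 7.0 kcal/mol reaction energy in electronic energy between the minima at the two ends of the path at ωB97M-V/def2-TZVP//B3LYP-D3(BJ)/def2-SVP in the gas phase.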